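How high is the barrier when this amide turns? Start with the molecule, here it is: `Fc1ccc(N2CC3(C2)[CH2:2][N:1]([C:4]([CH2:5]CCc2cccc4ncccc24)=[O:6])[CH2:3]3)nc1`. Geometries and energies come from OrbMol v2, a neural network potential. Read it from the middle outward, and you find the nitrogen N1 sitting in an azetidine ring, bonded to the ring carbons C2 and C3 and to the carbonyl carbon C4. That ring shares its spiro carbon with a second azetidine, whose own nitrogen carries a fluorinated pyridine ring. On the far side of C4 stand O6 and C5, and from C5 a chain of methylene groups runs out to a quinoline.

What moves here? What happens here is a rotation about the carbon-nitrogen bond of a tertiary amide. The axis is C4-N1: one end of it holds O6 and C5, the other holds C2 and C3. Which atoms change sides, then? C3 and C2 trade places: C3 is on the side of O6 before the turn, C2 after the turn. Does the turn give you a new compound? The drawing makes C3 and C2 equivalent: the two ends differ only in how the rest is folded. That leaves you two questions: what shape does the amide take along the way, and what does the passage cost?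

Take the torsions first. Before the turn the torsion angle O6-C4-N1-C3 is about 15°, at the saddle point -53°, after the turn about 175°. The torsion O6-C4-N1-C2 is about 160° before the turn, 48° at the saddle point and about 5° after the turn. Does the nitrogen keep its shape? At the saddle point the sum of the three bond angles at N1 comes to about 320°; it is 353° before the turn and 359° after the turn. At the saddle point C3 and C2 straddle the carbonyl plane and lean toward O6. And what of the axis itself? C4-N1 reads 1.44 Å at the saddle point, against 1.35 Å before the turn and 1.34 Å after the turn. Now look at the bonds beside it. Before the turn C4-O6 is 1.22 Å, at the saddle point 1.20 Å, after the turn 1.22 Å. C4-C5 goes from 1.52 Å before the turn to 1.51 Å at the saddle point and to 1.52 Å after the turn.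

Turn now to the energies, and begin with their origin. The potential was trained to reproduce ωB97M-V/def2-TZVPD. Keep one convention in mind as you read on. The scale is gas-phase electronic energy, and a barrier counts from the starting form, where nothing else is named. You pay a 16.8 kcal/mol barrier in electronic energy, alongside a barrier of 16.0 kcal/mol in free energy at 298 K, low modes after Grimme. Only one starting conformer was followed. Now set the two ends of the path side by side. The end lies at 0.3 kcal/mol in electronic energy against the start, which counts as level. The free energy of the step at 298 K comes to -0.4 kcal/mol. One last remark concerns the path itself. Only one of the two ways over the top was computed.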